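I start at the reactant end of the path, where every bond stands as drawn. The reaction as drawn is `C[C:1](C)=[O+:5][O-:3].COC(=O)CC[SH:8]>>COC(=O)CC[S:8][C:1](C)(C)[O:5][OH:3]`. I read it atom by atom. In the left-hand molecule, C1 carries two methyl groups and is double-bonded to O5. O5 bears a formal positive charge. O3 is attached to O5 and bears a formal negative charge. The two charges cancel, so this molecule is neutral overall. In the right-hand molecule, S8 carries H8 at one end of a chain of two methylene groups. The other end of that chain carries the methyl ester group. That ester group is drawn alike on both sides of the arrow, so I set it aside.

The step drawn here, read from left to right, is an addition of the S-H bond of a single thiol molecule across a carbonyl oxide, computed in the gas phase.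

Now I count what must change. C1-S8 forms. O3-H8 forms. S8-H8 breaks. So two bonds form and one breaks. C1-O5 drops to a single bond. On the right of the arrow, C1 carries S8, O5 and both methyl groups, so it has four single bonds. O5 links C1 to O3, and O3 carries the former H8. H8 has gone from S8 to O3.

Now I follow the path, and I fix my terms for that. Here the level is B3LYP-D3(BJ)/def2-SVP in the gas phase, energies are told in electronic energy and a barrier is measured from the complex of the two partners, save where something else is named. By bond order is meant the Wiberg bond order in the IAO basis. The atoms to watch are C1, S8, O3 and H8. 3% into the stretch of the path in which the bonds change, the electronic energy at B3LYP-D3(BJ)/def2-SVP in the gas phase stands at 2.5 kcal/mol above the complex of the two partners; C1-S8 is 2.96 Å long (bond order 0.06), O3-H8 is 1.84 Å long (0.10), S8-H8 is 1.38 Å long (0.88).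

S8-H8 is the bond that must break, and O3-H8 is the bond that must form on the same hydrogen. Where does the transition state lie? 32% of the stretch of the path in which the bonds change lies before the transition state. The climb to it comes out as a barrier of 5.6 kcal/mol above the complex of the two partners, in electronic energy at B3LYP-D3(BJ)/def2-SVP in the gas phase. A second figure for that climb is a barrier of 8.1 kcal/mol above the complex of the two partners, in electronic energy at ωB97M-V/def2-TZVP//B3LYP-D3(BJ)/def2-SVP in the gas phase.

How far along is the transition state, judged by the bond orders? Early or late is judged here by the bond orders: on average the three forming and breaking bonds have come 31% of their way at the transition state (early under 40%, late over 60%), which makes it early; the place on the way, in per cent of the stretch, is a second measure. The path has a single stage. Do the bonds change together or one after the other? Along the path O3-H8 and S8-H8 change together. And how does C1-S8 stand beside S8-H8 at the transition state? At the transition state, S8-H8 and C1-S8 are about equally far along.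

I go on past the saddle point and look at the same three bonds. 96% into the stretch of the path in which the bonds change, the electronic energy at B3LYP-D3(BJ)/def2-SVP in the gas phase stands at 16.7 kcal/mol below the complex of the two partners; C1-S8 is 2.02 Å long (bond order 0.85), O3-H8 is 0.99 Å long (0.78), S8-H8 is 2.23 Å long (0.10). The point at 96% of that stretch is not the path's end: its energy stands 5.4 kcal/mol above the minimum at the product end of the path. The calculation gives a -22.1 kcal/mol reaction energy between the minima at the two ends of the path, in electronic energy at B3LYP-D3(BJ)/def2-SVP in the gas phase.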